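`C[CH2:3][OH:4].CC(C)C[C:1](C(F)F)=[O:9]`

On the left stand two neutral molecules. In the alcohol, C3 carries a methyl group, H3 and the oxygen O4, which bears H4. In the ketone, the carbonyl carbon C1 is double-bonded to O9 and carries a difluoromethyl group and an isobutyl group. The step as drawn is `C[CH2:3][OH:4].CC(C)C[C:1](C(F)F)=[O:9]>>C[CH:3]=[O:4].CC(C)C[C@@H:1](C(F)F)[OH:9]`.

As drawn, from left to right, this step is an uncatalysed transfer of two hydrogens from an alcohol to a carbonyl group.

H3 leaves carbon for carbon, and H4 leaves oxygen for oxygen. Two bonds form, H3-C1 and H4-O9, and two break, H3-C3 and O4-H4. C3-O4 rises to a double bond and C1-O9 drops to a single bond. On the right, C3 is the carbonyl carbon of an aldehyde and keeps its methyl group, while C1 is a secondary alcohol carbon that keeps its difluoromethyl and isobutyl groups.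

The saddle point and the minima on both sides were optimised at B3LYP-D3(BJ)/def2-SVP in the gas phase, and every other level here is a single point on those geometries. How high does the saddle point lie, and how far does that number differ from level to level? Unless something else is named, barriers are counted from the separated molecules and given in electronic energy, in the gas phase, at B3LYP-D3(BJ)/def2-SVP.

The basis set alone changes in the opening comparison: going from B3LYP-D3(BJ)/def2-SVP to B3LYP-D3(BJ)/6-31G(d)//B3LYP-D3(BJ)/def2-SVP, in electronic energy in the gas phase, raises the barrier, counted from the separated molecules, by 3.4 kcal/mol. Two single points with other functionals and other basis sets remain. For the first of these, going from B3LYP-D3(BJ)/def2-SVP to M06-2X/def2-TZVP//B3LYP-D3(BJ)/def2-SVP, in electronic energy in the gas phase, raises the barrier, counted from the separated molecules, by 8.4 kcal/mol. For the second, going from B3LYP-D3(BJ)/def2-SVP to ωB97X-D/6-311+G(d,p)//B3LYP-D3(BJ)/def2-SVP, in electronic energy in the gas phase, raises the barrier, counted from the separated molecules, by 8.7 kcal/mol.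

What are the barriers themselves?

One set of structures, the saddle point and the minima on both sides as optimised at B3LYP-D3(BJ)/def2-SVP, gives a barrier in electronic energy above the separated molecules in the gas phase of 18.2 kcal/mol at B3LYP-D3(BJ)/def2-SVP, 21.6 kcal/mol at B3LYP-D3(BJ)/6-31G(d), 26.6 kcal/mol at M06-2X/def2-TZVP and 26.9 kcal/mol at ωB97X-D/6-311+G(d,p).

Now the two sides of the reaction, with the aldehyde and the secondary alcohol set against the alcohol and the ketone on the left. The calculation gives a -3.4 kcal/mol reaction energy between the separate, relaxed molecules of the two sides, in electronic energy at B3LYP-D3(BJ)/def2-SVP in the gas phase. With the other basis set comes a -2.8 kcal/mol reaction energy between the separate, relaxed molecules of the two sides, in electronic energy at B3LYP-D3(BJ)/6-31G(d)//B3LYP-D3(BJ)/def2-SVP in the gas phase. The third single-point entry is a -3.4 kcal/mol reaction energy between the separate, relaxed molecules of the two sides, in electronic energy at M06-2X/def2-TZVP//B3LYP-D3(BJ)/def2-SVP in the gas phase. The remaining entry is a -3.0 kcal/mol reaction energy between the separate, relaxed molecules of the two sides, in electronic energy at ωB97X-D/6-311+G(d,p)//B3LYP-D3(BJ)/def2-SVP in the gas phase.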